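The ring in which the bonds change holds six atoms at the transition state, and the reaction of the methoxy member shows which ones: `CO[c:2]1o[cH:1][cH:4][cH:7]1.COC(=O)OC[CH:5]=[O:6]>>COC(=O)OC[C@H:5]1[C@@:2]2(OC)O[C@H:1]([CH:4]=[CH:7]2)[O:6]1`. Four of them are carbons of the furan `CO[c:2]1[cH:7][cH:4][cH:1]o1`, in the sequence C2, C7, C4, C1, and the other two are the carbonyl carbon C5 and the carbonyl oxygen O6 of the aldehyde `COC(=O)OC[CH:5]=[O:6]`. Two bonds form across this ring: C2-C5 joins the furan carbon that carries the group to the carbonyl carbon, and C1-O6 joins the other carbon next to the furan oxygen to the carbonyl oxygen. Within the furan, C2-C7 drops to a single bond, C4-C1 drops to a single bond, and C7-C4 gains double-bond character. On the aldehyde side, C5-O6 drops to a single bond. The product is `COC(=O)OC[C@@H:5]1[O:6][C@H:1]2[CH:4]=[CH:7][C@:2]1(OC)O2`. In it, C2 and C1 are bridgeheads, spanned by the furan oxygen, by the pair C5 and O6, and by the pair C7 and C4. C5 keeps its side chain, a carbonate group linked through a methylene. All six members share this bond pattern and this aldehyde partner.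

What varies is the group on C2. It stands directly on a reacting atom, the carbon that takes up the new bond to C5, and two bonds away from C1 by way of the furan oxygen. It stays on C2 in each product. The members can be sorted by the atom bound to C2. In the methoxy member that atom is oxygen. In the acetamido member, `CC(=O)Nc1ccco1`, it is a nitrogen that also carries a hydrogen and a carbonyl carbon. In the ethyl member, `CCc1ccco1`, it is carbon, and in the methylthio member, `CSc1ccco1`, it is sulfur. The bromo member, `Brc1ccco1`, and the chloro member, `Clc1ccco1`, place a halogen there. The methoxy and methylthio groups each carry a methyl on the bound atom.

Several questions stand open. How high is the climb to the transition state for each group? Which quantity changes from member to member along with that climb: the energy of the reaction, the progress of the two new bonds, how evenly they change, or a distance in the ring?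

The level is ωB97M-V/def2-TZVP//B3LYP-D3(BJ)/def2-SVP in the gas phase, the energies are given in electronic energy and a barrier is counted from the separated molecules, unless something else is named. Each member's transition state is the exo one; the endo paths are not compared here.

Starting with the group of the drawn reaction, the calculation gives a barrier for the methoxy member of 24.2 kcal/mol in electronic energy above the separated molecules at ωB97M-V/def2-TZVP//B3LYP-D3(BJ)/def2-SVP in the gas phase. Passing to nitrogen on C2, the lowest barrier in electronic energy above the separated molecules at ωB97M-V/def2-TZVP//B3LYP-D3(BJ)/def2-SVP in the gas phase in the series is 20.1 kcal/mol, for the acetamido member. The carbon-bound and sulfur-bound groups make the next pair: the barrier in electronic energy above the separated molecules at ωB97M-V/def2-TZVP//B3LYP-D3(BJ)/def2-SVP in the gas phase for the ethyl member, 23.1 kcal/mol, is lower than that for the methylthio member, 24.6 kcal/mol. The two halogens form the remaining pair, and the barrier in electronic energy above the separated molecules at ωB97M-V/def2-TZVP//B3LYP-D3(BJ)/def2-SVP in the gas phase for the bromo member, 24.4 kcal/mol, and that for the chloro member, 24.1 kcal/mol, are about the same. The six members span a range of 4.5 kcal/mol between the lowest and the highest value of the barrier in electronic energy above the separated molecules at ωB97M-V/def2-TZVP//B3LYP-D3(BJ)/def2-SVP in the gas phase in the series.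

Where does each product lie relative to its two starting molecules? In rising order of the reaction energy in electronic energy between the separate, relaxed molecules of the two sides at ωB97M-V/def2-TZVP//B3LYP-D3(BJ)/def2-SVP in the gas phase: the acetamido member, -4.7 kcal/mol; the methoxy member, -3.2 kcal/mol; the methylthio member, -2.0 kcal/mol, and the chloro member, -1.8 kcal/mol, and the bromo member, -1.7 kcal/mol, and the ethyl member, -1.5 kcal/mol, about the same.

The transition states come next, with the question of where on the path each one stands. Bond orders are Wiberg bond orders in the IAO basis, at B3LYP-D3(BJ)/def2-SVP. The transition state is central in all six members. With the acetamido group on C2, how far has each of the two new bonds come? C2-C5 stands at 63% of its change in bond order at the transition state of the acetamido member, and C1-O6 stands at 40% of its change in bond order. At the transition state of the acetamido member, C1-O6 is less advanced than C2-C5. The drawn methoxy case has values of its own: C2-C5 stands at 59% of its change in bond order at the transition state of the methoxy member, and C1-O6 stands at 45% of its change in bond order.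

How evenly do the two new bonds change in each structure? For the oxygen-bound, nitrogen-bound and carbon-bound groups the calculation assigns a synchronicity of 0.87 at the transition state of the methoxy member, a synchronicity of 0.78 at the transition state of the acetamido member and a synchronicity of 0.81 at the transition state of the ethyl member. The sulfur-bound group and the two halogens carry a synchronicity of 0.87 at the transition state of the methylthio member, a synchronicity of 0.84 at the transition state of the bromo member and a synchronicity of 0.83 at the transition state of the chloro member.

One distance in the six-membered ring remains to be read, that of the new carbon-oxygen bond. In the same order of groups, the optimised structures have C1-O6 measuring 1.95 Å at the transition state of the methoxy member, C1-O6 measuring 2.03 Å at the transition state of the acetamido member and C1-O6 measuring 1.99 Å at the transition state of the ethyl member. The sulfur-bound group and the two halogens give C1-O6 measuring 1.93 Å at the transition state of the methylthio member, C1-O6 measuring 1.97 Å at the transition state of the bromo member and C1-O6 measuring 1.98 Å at the transition state of the chloro member.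

Does the C1-O6 distance at the transition state go along with the barrier here?

Among the six members, in every pair that differs in both, the lower barrier in electronic energy above the separated molecules at ωB97M-V/def2-TZVP//B3LYP-D3(BJ)/def2-SVP in the gas phase goes with the longer C1-O6 distance at the transition state; in one further pair the barrier differs though that distance does not.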